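Notes on one step, for later. The forecaster could see the drawn structures, the bonds that change, the level, the medium and the question asked, and it could see no number of the calculation. The step as drawn: `C[C@@H:9]1[CH:3]=[C:7](Br)[CH2:1][N:5]=[N:4]1>>C/[CH:9]=[CH:3]/[C:7](Br)=[CH2:1].[N:5]#[N:4]`. As drawn, from left to right, this step is a retro-Diels-Alder loss of dinitrogen from a 3,6-dihydropyridazine to a diene.

Reading the left side first: the reactant is a six-membered ring with two adjacent nitrogens joined by a double bond. C9 carries the methyl group and is bonded to N4. C1 is a methylene end bonded to N5. C7 carries the bromine and is double-bonded to C3. Reading across to the right side, C9-N4 and C1-N5 break, and the two nitrogens leave as dinitrogen. C9-C3 rises to a double bond, C7-C1 rises to a double bond, N5-N4 rises to a triple bond, and C3-C7 drops to a single bond. The four-carbon chain left behind is the diene.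

The forecaster reasoned that forming dinitrogen and a conjugated diene would pull the step strongly downhill. With that pull the transition state should lie early, with the breaking bonds only moderately stretched. The forecaster pictured partial radical or cationic character at the two carbons, and it judged the secondary C9 better placed to carry that than the primary C1. The forecaster thought that the bromine on C7 would be a weakly withdrawing neighbour for C1. C9-N4 should therefore stretch further than C1-N5. One length was expected for each breaking bond. The forecaster inferred a barrier from the type of step and the same pull, and it committed to one figure.

Now the calculation, and the two breaking bonds come up for inspection. On the calculated path the ring has C9-N4 measuring 1.51 Å at the reactant end of the path, and C1-N5 measuring 1.51 Å. At the methyl end the optimised structure has C9-N4 measuring 1.84 Å at the transition state; the forecast of 2.20 Å for C9-N4 was 0.36 Å too long. The methylene end has C1-N5 measuring 1.81 Å. The forecast of 2.08 Å for C1-N5 was 0.27 Å too long.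

Next, the bonding. By bond order is meant the Wiberg bond order in the IAO basis, by charge the IAO charge, at B3LYP-D3(BJ)/def2-SVP. The path has a single stage. Along the path C9-N4 and C1-N5 change together. The carbon chain shows a C9-C3 bond order of 1.26 at the transition state, a C7-C1 bond order of 1.26 and a C3-C7 bond order of 1.55. The two nitrogens hold an N5-N4 bond order of 2.35. The bond order of C9-N4 at the transition state, 0.57, and that of C1-N5, 0.61, are about the same.

How far has each breaking bond come? C9-N4 stands at 39% of its change in bond order at the transition state, and C1-N5 stands at 36% of its change in bond order. On average the two breaking bonds stand at 38% of their change in bond order. At the transition state, C9-N4 and C1-N5 are about equally far along. As for the position of the saddle point along the path, the blind forecast that the transition state would be early holds: this is an early transition state.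

That leaves the energy. Unless something else is named, an energy here is an electronic energy at ωB97M-V/def2-TZVP on geometries from B3LYP-D3(BJ)/def2-SVP in the gas phase, and a barrier is counted from the reactant at its lowest located minimum. The whole step comes with a -37.5 kcal/mol reaction energy in electronic energy between the separate, relaxed molecules of the two sides at ωB97M-V/def2-TZVP//B3LYP-D3(BJ)/def2-SVP in the gas phase. Last comes the climb itself, a barrier in electronic energy above the reactant at its lowest located minimum at ωB97M-V/def2-TZVP//B3LYP-D3(BJ)/def2-SVP in the gas phase that comes to 11.8 kcal/mol. The blind forecast of 29.0 kcal/mol for the barrier in electronic energy above the reactant at its lowest located minimum at ωB97M-V/def2-TZVP//B3LYP-D3(BJ)/def2-SVP in the gas phase was 17.2 kcal/mol too high.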